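The bonds to be made in `O=c1o[cH:5][cH:4][cH:3][cH:9]1.CC(C)[C:7](C)=[CH2:2]>>CC(C)[C@:7]1(C)[C@@H:5]2OC(=O)[C@@H:9]([CH:3]=[CH:4]2)[CH2:2]1` are C9-C2 and C5-C7. As drawn, from left to right, this step is a Diels-Alder reaction of a 2-pyrone with an alkene. The pyrone is a six-membered ring of five carbons and one oxygen. Its carbonyl carbon stands between the ring oxygen and C9, and C5 is the ring carbon on the other side of that oxygen. C9, C3, C4 and C5 each bear one hydrogen. In the alkene, C2 is a methylene end, and C7 carries a methyl group and an isopropyl group. C9-C2 joins the methylene end to the ring carbon next to the carbonyl carbon, and C5-C7 joins the substituted alkene carbon to the ring carbon next to the oxygen. C2-C7 drops to a single bond. In the pyrone ring, C9-C3 and C4-C5 drop to single bonds, and C3-C4 rises to a double bond. The product is bicyclic: a new six-membered carbocycle of C9, C3, C4, C5, C7 and C2, bridged across C5 and C9 by the lactone unit of ring oxygen and carbonyl carbon. C7 now bears four carbon substituents, and C5 bears oxygen, hydrogen and two carbons. Both barriers count from the separated molecules, at B3LYP-D3(BJ)/def2-SVP, with geometries and harmonic frequencies of that level, as ideal gases at 298.15 K and 1 atm each; in this class two molecules meet at the saddle point. Three terms lead from the electronic barrier to the free energy of activation: zero-point energy, thermal enthalpy, and minus the temperature times the entropy, each as a change. +15.8 kcal/mol: that is the correction of this step, whose barrier is 19.3 kcal/mol in electronic energy and 35.1 kcal/mol in free energy. At the saddle point the two partners travel and tumble as one body; the free motion that is lost shows in the entropy term, +15.0 kcal/mol by itself. +15.5 kcal/mol is the median correction over 180 of the class's steps, and +14.8 kcal/mol to +16.3 kcal/mol holds four in five of them; the step told here lies inside that range. A margin of 0.8 kcal/mol around the electronic barrier plus 15.5 kcal/mol took in at least four in five of these steps: keep it for a further step. For this step the sum is 34.8 kcal/mol, the computed barrier 35.1 kcal/mol: a gap of 0.3 kcal/mol, inside the margin.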